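I start with what the forecaster could see. It had the drawn structures, the list of bonds that change, the method and the medium. It had no energy, no length, no bond order. I want to walk the same road and then check each stop.

The reactant is `C/[N:5]=[C:7](/C)[C:6](O)(O)[OH:2]`. N5 is doubly bonded to C7. C7 carries a methyl group and is joined to C6. C6 carries three hydroxyl groups, and O2 is one of them. The product is `C[N:5]1[C@@:7](C)([OH:2])[C:6]1(O)O`. There N5, C7 and C6 make a three-membered ring. O2 now sits on C7, and two hydroxyl groups remain on C6. So I read the changes off the drawing. C6-N5 forms. C7-O2 forms. C6-O2 breaks. The reacting atoms N5, C7, C6 and O2 are four in number.

Now the forecaster's road. The forecaster pictured ring closure and hydroxyl migration happening in a single event. It reasoned that a hydroxyl group is a poor leaving group, so the departure from C6 should be costly. It thought that the nitrogen lone pair would have to bend round before it could reach C6. From these two points the forecaster expected a high barrier. The forecaster judged that the small ring and the lost double bond would leave the product above the reactant. It reasoned that the transition state should therefore be late. The forecaster pictured the migrating hydroxyl group bridging the two carbon atoms, and it expected O2 to stand closer to C7 than to C6. It expected the breaking bond to be strongly stretched, and it guessed the forming bond to oxygen would be slightly shorter than the breaking one.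

I commit to that and turn to the calculation. Geometry comes before energy. I take the breaking bond. The optimised structures have C6-O2 at 1.41 Å at the reactant end of the path and C6-O2 at 2.19 Å at the transition state. On this distance, the forecast of 2.05 Å for C6-O2 is 0.14 Å shorter than the calculated value and counts as a hit. Then the new bond to oxygen. The saddle point shows C7-O2 at 1.66 Å, on the way to C7-O2 at 1.39 Å at the product end of the path. The blind forecast of 1.95 Å for C7-O2 at the transition state is 0.29 Å longer than the calculated value. The ring bond is the third one. I find C6-N5 at 2.44 Å.

Which motion carries the system over the top? The saddle point has a single imaginary frequency of 372i cm-1. Within that mode, of the stretching of the three forming and breaking bonds in the imaginary mode, C7-O2 makes up 86%.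

Next I need an energy, and a convention for it: what follows is electronic energy at M06-2X/def2-TZVP on geometries from B3LYP-D3(BJ)/def2-SVP in the gas phase wherever nothing else is named, with each barrier counted from the minimum at the reactant end of the path. The climb comes out as a barrier of 68.6 kcal/mol in electronic energy above the minimum at the reactant end of the path at M06-2X/def2-TZVP//B3LYP-D3(BJ)/def2-SVP in the gas phase. The blind forecast of 48.0 kcal/mol for the barrier in electronic energy above the minimum at the reactant end of the path at M06-2X/def2-TZVP//B3LYP-D3(BJ)/def2-SVP in the gas phase lies 20.6 kcal/mol under the calculated value. For the two ends I get a reaction energy in electronic energy between the minima at the two ends of the path at M06-2X/def2-TZVP//B3LYP-D3(BJ)/def2-SVP in the gas phase that comes to 12.6 kcal/mol.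

What remains is how far each bond has come at the top. A word on terms: by bond order is meant the Wiberg bond order in the IAO basis, by charge the IAO charge, at B3LYP-D3(BJ)/def2-SVP. Bond by bond, C6-O2 has covered 82% of the way to its product bond order at the transition state. Then C7-O2 has covered 54% of the way to its product bond order. And C6-N5 has covered 13% of the way to its product bond order. I note the mean as well: on average the three forming and breaking bonds stand at 49% of their change in bond order. As to where the saddle point lies on the path, the blind forecast that the transition state would be late does not hold: this is a central transition state.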